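The ring of atoms in which the bonds change is the place to begin, and the reaction as drawn is `[CH:4]#[N+:3][NH-:8].COB(OC)[C:7]#[CH:6]>>COB(OC)[c:7]1[nH:8][n:3][cH:4][cH:6]1`. At the saddle point the reacting atoms form a ring of five: C4, N3 and N8 from one molecule, C6 and C7 from the other. The step drawn here, read from left to right, is a 1,3-dipolar cycloaddition of a nitrile imine to an alkyne.

The nitrile imine is `[CH:4]#[N+:3][NH-:8]`, a chain of three atoms. C4 is a terminal carbon that carries one hydrogen and is joined by a triple bond to N3. N3 carries a formal positive charge and is joined by a single bond to N8, which carries a formal negative charge and one hydrogen. Apart from these two hydrogens, the chain bears no substituent. The alkyne is `[CH:6]#[C:7]B(OC)OC`. C6 is its terminal carbon, with one hydrogen. C7, at the other end of the triple bond, carries a boron atom, and that boron carries two methoxy groups. The product is `COB(OC)c1ccn[nH]1`, a five-membered ring of three carbons and two nitrogens, with no formal charges as drawn.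

Two bonds form. C4-C6 joins the carbon end of the nitrile imine to the hydrogen-bearing carbon of the alkyne, and N8-C7 joins the nitrogen end to the boron-bearing carbon. No bond breaks: C4-N3, N3-N8 and C6-C7 stay on as the other three bonds of the product ring. C4-N3 and C6-C7 are drawn as triple bonds on the left and are triple no longer on the right.

As for what the reacting atoms bear, C4, C6 and N8 each keep their hydrogen, N3 carries none, and C7 keeps the boron atom. That boron sits directly on C7 and is no member of the ring of reacting atoms. In the product it stands on the ring carbon next to N8, the ring nitrogen that bears hydrogen. The methoxy groups stay on boron and take no part in the change.

The drawn structures give the ends of the step and nothing of the path between them. That path was followed from the saddle point down to both ends, and the question put to it is where along it the saddle point lies, and where that stands among steps of the same class.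

Counted from the complex of the two partners, the energies are electronic, at B3LYP-D3(BJ)/def2-SVP in the gas phase; how far a bond has come is measured by the share made of its change in Wiberg bond order from end to end of the path. 8.1 kcal/mol up to the saddle point, -101.7 kcal/mol from end to end of the path. At the saddle point C4-C6 measures 2.24 Å (bond order 0.26) and N8-C7 measures 2.60 Å (bond order 0.13). There the two forming bonds have come 15% of their way on the mean; in its class, 149 steps computed alike, the median is 15% and eight of ten lie between 13% and 17%: this step lies inside that span. Cut in two at their median reaction energy, -107.9 kcal/mol, these steps part so: the more downhill half has its saddle points at a median of 14%, the other half at 16%: in this class the two halves do not part clearly; this step is of the less downhill half. Beside two other classes computed alike, from the most downhill on, each with its median reaction energy and the median of how far the bonds have come at its saddle points: this step's own class, 149 steps: -107.9 kcal/mol, 15%; 54 steps of the kind a ring closure of an alpha-diazoimine to a 1,2,3-triazole: -22.4 kcal/mol, 20%; 46 steps of the kind a 1,3-shift of a silyl group from nitrogen to oxygen: +9.2 kcal/mol, 51%.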